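The forecaster thought at once of a loss of dihydrogen through a ring of reacting atoms. The starting molecule `C[CH:5](C)/[N:8]=[CH:4]\[NH2:9]` carries an isopropyl group on N8 and an amino group on C4. C5 bears H5 and two methyl groups, and N9 bears H9. The products are `[H]/[N:9]=[CH:4]/[N:8]=[C:5](C)C` and `[H][H]`. Read off the drawings, C5-H5 breaks, N9-H9 breaks, and H5-H9 forms. In the chain between them, C5-N8 rises to a double bond, C4-N8 drops to a single bond, and N9-C4 rises to a double bond. The reacting atoms H9, H5, C5, N8, C4 and N9 close a ring of six atoms at the transition state.

The forecaster reasoned that six electrons would move round this ring in a single event. It reasoned that dihydrogen should be a poor partner for such a ring, since the two hydrogen atoms would have to come close while both bonds that release them were already weakened. The forecaster argued that the leaving fragment would offer no lone pair and no pi system to support the partial bonds. The two methyl groups on C5 were expected to help somewhat, since they should steady the electron deficiency that the forecaster pictured at that carbon. The forecaster thought that the conjugated product would give some energy back, but it reasoned that the gain would be limited because the starting amidine was thought to be conjugated as well. The barrier was therefore expected to lie where ring-shaped losses of dihydrogen would usually lie.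

For the geometry, the forecaster assumed that the driving force at the transition state would come from the new bond between the two hydrogen atoms, so that this bond should be close to its final length. The bond from carbon to hydrogen was expected to be clearly stretched and still some way from cleavage. As to the place of the transition state on the path, the forecaster judged that it would be central.

The calculated structures come next, beginning with the new bond. The optimised saddle point has H5-H9 at 0.92 Å at the transition state, against H5-H9 at 0.77 Å at the product end of the path. The blind forecast of 0.95 Å for H5-H9 at the transition state came out 0.03 Å too long, which counts as a hit. The bond from C5 to its hydrogen starts with C5-H5 at 1.11 Å at the reactant end of the path, and the saddle point shows C5-H5 at 1.76 Å at the transition state. On this length, the forecast of 1.45 Å for C5-H5 came out 0.31 Å too short. The third bond of the set goes from N9-H9 at 1.01 Å at the reactant end of the path to N9-H9 at 1.47 Å at the transition state.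

Lengths alone do not say what remains of a bond, and a second measure is needed. For what follows, the bond orders are of Wiberg's kind, in the IAO basis and the charges are IAO charges, at B3LYP-D3(BJ)/def2-SVP. The two bonds to hydrogen that are given up retain a bond order of 0.25 for C5-H5 at the transition state and a bond order of 0.34 for N9-H9, while the pair of hydrogen atoms has reached a bond order of 0.56 for H5-H9. Along the chain the calculation finds a bond order of 1.48 for C5-N8, a bond order of 1.39 for C4-N8 and a bond order of 1.56 for N9-C4. The charges describe the two hydrogen atoms separately. H5 goes from a charge of 0.07 e on H5 at the reactant end of the path to a charge of -0.12 e on H5 at the transition state. H9 goes from a charge of 0.26 e on H9 at the reactant end of the path to a charge of 0.13 e on H9 at the transition state. The course of the path is simple: the path runs in one stage.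

What does the step cost? A convention comes before the energies: unless something else is named, an energy here is an electronic energy at ωB97M-V/def2-TZVP on geometries from B3LYP-D3(BJ)/def2-SVP in the gas phase, and a barrier is counted from the minimum at the reactant end of the path. The two ends of the path are separated by a reaction energy in electronic energy between the minima at the two ends of the path at ωB97M-V/def2-TZVP//B3LYP-D3(BJ)/def2-SVP in the gas phase that comes to 31.4 kcal/mol. The climb to the saddle point comes out as a 60.1 kcal/mol barrier in electronic energy above the minimum at the reactant end of the path at ωB97M-V/def2-TZVP//B3LYP-D3(BJ)/def2-SVP in the gas phase. The blind forecast of 65.0 kcal/mol for the barrier in electronic energy above the minimum at the reactant end of the path at ωB97M-V/def2-TZVP//B3LYP-D3(BJ)/def2-SVP in the gas phase came out 4.9 kcal/mol too high.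

There remains the place of the saddle point between the two ends. In bond-order terms, on average the three forming and breaking bonds stand at 65% of their change in bond order at the transition state. The blind forecast that the transition state would be central does not hold: the saddle point is late.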